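`COc1cccc([C@@H:4]2[CH:7]=[CH:9][CH2:8][S@@:2](=O)[O:1]2)c1`

Two bonds have to break, C8-S2 and C4-O1. The step as drawn is `COc1cccc([C@@H:4]2[CH:7]=[CH:9][CH2:8][S@@:2](=O)[O:1]2)c1>>COc1cccc(/[CH:4]=[CH:7]/[CH:9]=[CH2:8])c1.O=[S:2]=[O:1]`.

What does that leave of the ring? The drawn ring has six members, C4, C7, C9, C8, S2 and O1, and C4 carries the aryl ring with its methoxy group. C8-C9 rises to a double bond, and C7-C4 rises to a double bond. C9-C7 drops to a single bond. O1-S2 rises to a double bond, and S2 leaves as sulfur dioxide. The step drawn here, read from left to right, is a retro-hetero-Diels-Alder loss of sulfur dioxide from a sultine to a diene.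

Where do the structures come from? The saddle point and the minima on both sides were optimised at B3LYP-D3(BJ)/def2-SVP. At the saddle point the reacting atoms form a ring of six atoms, and its shape is exo. Two further levels, M06-2X/6-311+G(d,p) and ωB97X-D/def2-TZVP, enter as single points on those structures.

What does each of them do to the barrier, and how high is the barrier at each level? What follows is electronic energy at B3LYP-D3(BJ)/def2-SVP in the gas phase wherever nothing else is named, with each barrier counted from the reactant at its lowest located minimum.

The shifts come before the barriers. In electronic energy in the gas phase, the change from B3LYP-D3(BJ)/def2-SVP to M06-2X/6-311+G(d,p)//B3LYP-D3(BJ)/def2-SVP raises the barrier, counted from the reactant at its lowest located minimum, by 8.5 kcal/mol. For the second single point, in electronic energy in the gas phase, the change from B3LYP-D3(BJ)/def2-SVP to ωB97X-D/def2-TZVP//B3LYP-D3(BJ)/def2-SVP raises the barrier, counted from the reactant at its lowest located minimum, by 4.1 kcal/mol.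

How high, then, is the barrier itself? The geometry's own level gives a 15.0 kcal/mol barrier in electronic energy above the reactant at its lowest located minimum at B3LYP-D3(BJ)/def2-SVP in the gas phase. The single point taken up above gives a 23.4 kcal/mol barrier in electronic energy above the reactant at its lowest located minimum at M06-2X/6-311+G(d,p)//B3LYP-D3(BJ)/def2-SVP in the gas phase. The other single point gives a 19.1 kcal/mol barrier in electronic energy above the reactant at its lowest located minimum at ωB97X-D/def2-TZVP//B3LYP-D3(BJ)/def2-SVP in the gas phase.

What separates the sultine from the diene and sulfur dioxide once both sides are relaxed? The optimised minima give a reaction energy of 9.8 kcal/mol in electronic energy between the separate, relaxed molecules of the two sides at B3LYP-D3(BJ)/def2-SVP in the gas phase. A single point on them brings a reaction energy of 15.2 kcal/mol in electronic energy between the separate, relaxed molecules of the two sides at M06-2X/6-311+G(d,p)//B3LYP-D3(BJ)/def2-SVP in the gas phase. The other single point brings a reaction energy of 2.9 kcal/mol in electronic energy between the separate, relaxed molecules of the two sides at ωB97X-D/def2-TZVP//B3LYP-D3(BJ)/def2-SVP in the gas phase.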